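Which bonds have to be made and broken in `C[C:5]#[N+:3][C-:8](c1c(F)c(F)c(F)c(F)c1F)[CH:4]=[CH2:9]>>C[C:5]1=[N:3][C:8](c2c(F)c(F)c(F)c(F)c2F)=[CH:4][CH2:9]1`, and how high is the barrier for that change?

C5-C9 is the one bond to be made. Nothing has to be broken outright. C8-C4, C5-N3 and C4-C9 each stay in place with a new order. As drawn, from left to right, this step is a 1,5-electrocyclisation of a C-vinyl nitrile ylide.

Start with the reactant as drawn. It is an open chain running C5, N3, C8, C4, C9, and it carries two formal charges: plus on N3 and minus on C8. C5 stands at one end of the chain, bears a methyl group and is joined to N3 by a triple bond. N3 bears no hydrogen and has C5 and C8 as its two neighbours. C8 has three neighbours: N3, the pentafluorophenyl group and the vinyl group, whose inner carbon is C4. C4 bears one hydrogen. C9, at the other end of the chain, is a terminal methylene with two hydrogens, joined to C4 by a double bond. As drawn, C5 and C9 share no bond, so a link between them closes the chain into a ring.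

Now take the changes one at a time. C5-C9 forms, joining the carbon with the methyl group to the methylene end. C5-N3 drops from a triple to a double bond. C4-C9 drops to a single bond. C8-C4 rises to a double bond.

The product is a neutral five-membered ring with one nitrogen in it. C9 now bears its two hydrogens as a ring methylene between C4 and C5, and C8 keeps the pentafluorophenyl group beside its new double bond.

In this class one molecule passes through the saddle point; level, geometries and harmonic frequencies: B3LYP-D3(BJ)/def2-SVP; an ideal gas, 298.15 K, 1 atm; barriers count from the reactant at its lowest located minimum. The Gibbs free energy of activation is the electronic barrier plus the changes in zero-point energy and thermal enthalpy, plus the entropy term, which is minus the temperature times the change in entropy. The barrier goes from 11.4 kcal/mol in electronic energy to 12.0 kcal/mol in free energy: by +0.6 kcal/mol. One molecule keeps its translation and nearly all its rotation: the entropy term alone comes to +1.8 kcal/mol. In the 66 reactions counted for this class the median correction is +0.7 kcal/mol, four in five from -0.2 kcal/mol to +1.0 kcal/mol; here it lies inside that range. A margin of 0.9 kcal/mol around the electronic barrier plus 0.7 kcal/mol took in at least four in five of these reactions: keep it for a further reaction. For this reaction the sum is 12.1 kcal/mol, the computed barrier 12.0 kcal/mol: a gap of 0.1 kcal/mol, inside the margin.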